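I start from the drawn step: `Br/[CH:5]=[CH:8]/[CH:9]=[CH2:6].O=C1CCC[C:2](Cl)=[CH:1]1>>O=C1CCC[C@:2]2(Cl)[CH2:6][CH:9]=[CH:8][C@H:5](Br)[C@H:1]12`. Two bonds have to be made, C6-C2 and C5-C1. No bond has to break outright. C8-C5 drops to a single bond. So does C6-C9. So does C2-C1. C9-C8 rises to a double bond. As drawn, from left to right, this step is a Diels-Alder reaction.

Now I read the partners. The bromine stands on C5. C6 is a methylene end. The chlorine stands on C2. C1 carries one hydrogen and is bonded to the carbonyl carbon of a six-membered ring. The drawn product holds a new six-membered ring, made of C6, C2, C1, C5, C8 and C9, and it shares C2-C1 with the old ring.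

I commit to one set of structures. The saddle point and the minima on both sides were optimised at B3LYP-D3(BJ)/def2-SVP. Every other level is a single point on those geometries. At the saddle point, the reacting atoms form a ring of six atoms, and the shape is endo.

Three things are open. How high is the barrier? How far does that number differ from level to level? What does each level give for the reaction energy?

Unless something else is named, an energy here is an electronic energy at B3LYP-D3(BJ)/def2-SVP in the gas phase and a barrier is counted from the separated molecules.

I take the shifts before the barriers, one level at a time. From B3LYP-D3(BJ)/def2-SVP to M06-2X/6-31G(d)//B3LYP-D3(BJ)/def2-SVP the barrier, counted from the separated molecules, rises by 3.9 kcal/mol; both barriers are in electronic energy in the gas phase. Now the next level. From B3LYP-D3(BJ)/def2-SVP to M06-2X/def2-TZVP//B3LYP-D3(BJ)/def2-SVP the barrier, counted from the separated molecules, rises by 7.8 kcal/mol; both barriers are in electronic energy in the gas phase. I turn to another one. From B3LYP-D3(BJ)/def2-SVP to PBE0-D3(BJ)/def2-TZVP//B3LYP-D3(BJ)/def2-SVP the barrier, counted from the separated molecules, rises by 2.7 kcal/mol; both barriers are in electronic energy in the gas phase. One more remains. From B3LYP-D3(BJ)/def2-SVP to ωB97X-D/def2-TZVP//B3LYP-D3(BJ)/def2-SVP the barrier, counted from the separated molecules, rises by 9.7 kcal/mol; both barriers are in electronic energy in the gas phase.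

Now I want the barriers themselves, in the same order, with the geometry's own level in front. With the saddle point and the minima on both sides kept as optimised at B3LYP-D3(BJ)/def2-SVP, the barrier in electronic energy above the separated molecules in the gas phase comes to 18.0 kcal/mol at B3LYP-D3(BJ)/def2-SVP, 21.9 kcal/mol at M06-2X/6-31G(d), 25.8 kcal/mol at M06-2X/def2-TZVP, 20.7 kcal/mol at PBE0-D3(BJ)/def2-TZVP and 27.7 kcal/mol at ωB97X-D/def2-TZVP.

My last question is the reaction energy, and I keep the same order. The calculation puts the step at a reaction energy that comes to -36.7 kcal/mol between the separate, relaxed molecules of the two sides, in electronic energy at B3LYP-D3(BJ)/def2-SVP in the gas phase. Next I note a reaction energy that comes to -40.9 kcal/mol between the separate, relaxed molecules of the two sides, in electronic energy at M06-2X/6-31G(d)//B3LYP-D3(BJ)/def2-SVP in the gas phase. Then I have a reaction energy that comes to -34.4 kcal/mol between the separate, relaxed molecules of the two sides, in electronic energy at M06-2X/def2-TZVP//B3LYP-D3(BJ)/def2-SVP in the gas phase. After that comes a reaction energy that comes to -37.7 kcal/mol between the separate, relaxed molecules of the two sides, in electronic energy at PBE0-D3(BJ)/def2-TZVP//B3LYP-D3(BJ)/def2-SVP in the gas phase. I close with a reaction energy that comes to -34.3 kcal/mol between the separate, relaxed molecules of the two sides, in electronic energy at ωB97X-D/def2-TZVP//B3LYP-D3(BJ)/def2-SVP in the gas phase.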